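Which bonds have to be made and broken, label by label, in `C[C:7](N[NH:6][C:1](C)=O)=[O:8]>>C[C:7]1([O:8][C:1](C)=O)N[NH:6]1`? The class of this step gathers steps that start from one molecule, drawn from two public data sets and recomputed alike, in each of which, as here, a carbon-nitrogen bond forms, a carbon-oxygen bond forms, a carbon-nitrogen bond breaks and a carbon-oxygen double bond becomes a single bond. Membership goes by the changing bonds and by which of them share an atom, not by what else the molecule bears; the largest member has 9 non-hydrogen atoms.

N6-C7 and C1-O8 have to be made, N6-C1 has to be broken, and C7-O8 drops to a single bond. The starting molecule is a hydrazine with an acetyl group on each nitrogen: two nitrogens joined by a single bond, each carrying one hydrogen and one carbonyl carbon. C7 is the carbonyl carbon of one acetyl group; it bears a methyl group, the doubly bonded O8 and the nitrogen that has no label. C1 is the carbonyl carbon of the other acetyl group; it bears a methyl group, a doubly bonded oxygen with no label, and N6. At the saddle point N6, C7, O8 and C1 make a ring of four atoms. What is new in the product is a three-membered ring of C7 and the two nitrogens, and an ester link through O8: C7 now bears the methyl group, both nitrogens and O8, and C1 has gone over to O8 as the carbonyl carbon of an acetate.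

Counted from the minimum at the reactant end of the path: electronic energies, gas phase, geometries from B3LYP-D3(BJ)/def2-SVP throughout. From B3LYP-D3(BJ)/def2-SVP to ωB97M-V/def2-TZVP this step's barrier goes from 71.2 kcal/mol to 66.8 kcal/mol: by -4.4 kcal/mol. In its class, 109 steps computed alike, the same change comes to -2.7 kcal/mol in the median and to between -5.6 kcal/mol and +1.6 kcal/mol in eight of ten: this step lies inside that span. The class's median move, -2.7 kcal/mol, is smaller than the allowance, so it is the allowance that counts; take the barrier at B3LYP-D3(BJ)/def2-SVP of a next step computed alike and add the median of its class; the barrier at ωB97M-V/def2-TZVP should lie within 4.3 kcal/mol of that: in the class itself that held for eight of ten or more of the steps. Left as it stands, this step's 71.2 kcal/mol at B3LYP-D3(BJ)/def2-SVP lies 4.4 kcal/mol from its barrier at ωB97M-V/def2-TZVP; adding the median gives 68.5 kcal/mol and leaves 1.7 kcal/mol: within the allowance. This step is itself among the 109 steps counted.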